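Three bonds have to be made and two broken in `CO[C:5](C)=[CH2:10].FC(F)(F)[C:6](=[O:4])[O:3][OH:9]>>CO[C@@:5]1(C)[CH2:10][O:9]1.FC(F)(F)[C:6]([OH:4])=[O:3]`: C10-O9, C5-O9 and H9-O4 form, while O9-H9 and O9-O3 break. As drawn, from left to right, this step is an epoxidation of an alkene by a peracid (the Prilezhaev reaction). The alkene, `CO[C:5](C)=[CH2:10]`, has its double bond between C10 and C5. C10 is a methylene end carrying two hydrogens, and C5 carries a methyl group and a methoxy group, whose oxygen is attached directly to the alkene carbon. The peracid, `FC(F)(F)[C:6](=[O:4])[O:3][OH:9]`, is a chain running from the trifluoromethyl group through C6, O3 and O9 to H9. C6 is the carbonyl carbon, with O4 as its doubly bonded oxygen and O3 as its singly bonded one; O3 is joined to O9 by the peroxide link, and O9 carries H9. O9 is the atom handed to the alkene: it gives up both of its bonds, O9-O3 and O9-H9, and takes up two new ones, C10-O9 and C5-O9. C10-C5 drops to a single bond. H9 passes from O9 to O4, the carbonyl oxygen of the same molecule. C6-O4 drops to a single bond and O3-C6 rises to a double bond. O3 is now the carbonyl oxygen of the carboxylic acid `[O:3]=[C:6]([OH:4])C(F)(F)F`, and O4 is its hydroxyl oxygen, bearing the former H9. The other product, `CO[C@@:5]1(C)[CH2:10][O:9]1`, holds a new three-membered ring of C5, C10 and O9, and C5, now bearing the methyl group, the methoxy group, O9 and C10, is a stereocentre, drawn in one configuration. Electronic energies in the gas phase, barriers from the complex of the two partners; both levels on geometries from B3LYP-D3(BJ)/def2-SVP. The two molecules first bind to a complex that lies 8.9 kcal/mol below them at B3LYP-D3(BJ)/def2-SVP; from the separated molecules the saddle point stands at 1.1 kcal/mol: the barriers here count from the complex, where the climb starts. Keep basis-set superposition in mind: with a double-zeta basis, partners that sit close use each other's basis functions, so the complex and the saddle point both come out a few kcal/mol too low relative to the separated molecules. 10.0 kcal/mol at B3LYP-D3(BJ)/def2-SVP, 18.1 kcal/mol at ωB97M-V/def2-TZVP: this step's barrier moves by +8.1 kcal/mol between the two. In its class, 176 steps computed alike, the same change comes to +9.1 kcal/mol in the median and to between +8.0 kcal/mol and +10.3 kcal/mol in eight of ten: this step lies inside that span. For a next step of this class computed alike: add the class's median to the barrier at B3LYP-D3(BJ)/def2-SVP and allow for 1.2 kcal/mol: in eight of ten or more of these steps the sum lay that near the barrier at ωB97M-V/def2-TZVP. This step's own sum, 19.1 kcal/mol, misses its barrier at ωB97M-V/def2-TZVP by 1.0 kcal/mol: within the allowance; with nothing added the two barriers lie 8.1 kcal/mol apart; this step is one of the 176 steps counted.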